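The ring in which the bonds change, in the step `CCC(=O)[C@H:7]([C:1]#[CH:2])[O:6][S:8]C>>CCC(=O)[CH:7]=[C:1]=[CH:2][S@:8](C)=[O:6]`, holds five reacting atoms at the saddle point: C7, C1, C2, S8 and O6. As drawn, from left to right, this step is a [2,3]-sigmatropic rearrangement of a propargylic sulfenate to an allenyl sulfoxide. The reactant, `[CH:2]#[C:1][C@H:7]([O:6][S:8]C)C(=O)CC`, is an ethyl ketone, and C7 is the carbon next to its carbonyl group. C7 also bears one hydrogen, the oxygen O6 and the alkyne carbon C1, and it is the stereocentre of the reactant. C1 is triply bonded to C2, the terminal alkyne carbon, which carries one hydrogen. O6 is singly bonded to S8, and the only other substituent on S8 is a methyl group, so the sulfur has two single bonds as drawn.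

Each bond of the ring at the saddle point changes. C2-S8 forms, joining the terminal alkyne carbon to the sulfur. C7-O6 breaks, and the oxygen remains on S8 alone. C1-C7 rises to a double bond. C2-C1 drops from a triple to a double bond. O6-S8 rises to a double bond. The carbonyl group, the ethyl group, the methyl group and the two hydrogens on C7 and C2 stand outside the ring at the saddle point, and each stays on the atom that bore it in the reactant.

The product, `CCC(=O)[CH:7]=[C:1]=[CH:2][S@:8](C)=[O:6]`, is an isomer of the reactant. New in it is the allene, with C7, C1 and C2 in a row joined by two double bonds. C7 now bears the carbonyl group and its hydrogen at one end of the allene, and C2 bears its hydrogen and the sulfur at the other. S8 now bears the methyl group, C2 and the doubly bonded O6, and it is the stereocentre of the product.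

In this class one molecule passes through the saddle point; level, geometries and harmonic frequencies: B3LYP-D3(BJ)/def2-SVP, gas phase; both barriers count from the reactant at its lowest located minimum. The energy that vibrations keep at absolute zero, the zero-point energy, differs between starting point and saddle point: that difference is added. The barrier goes from 17.1 kcal/mol in electronic energy to 16.0 kcal/mol with zero-point energy: by -1.1 kcal/mol. Four in five of 66 counted reactions of the class show a correction from -1.8 kcal/mol to -1.3 kcal/mol, median -1.5 kcal/mol. For a further reaction of the class: its electronic barrier less 1.5 kcal/mol, margin 0.3 kcal/mol: enough in at least four of five counted reactions. Here: 15.6 kcal/mol with the median correction, 16.0 kcal/mol by the calculation: 0.4 kcal/mol apart, outside the margin.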